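Question: how high is the barrier of the rearrangement of `C/[CH:6]=[CH:10]/[CH2:4][O:3][c:5]1[cH:2][cH:1][c:13](F)[cH:11][cH:9]1` to `C=C[C@@H](C)[C@@H]1C=C(F)C=CC1=O`, and how does the figure depend on the kind of energy quoted?

As drawn, the ether oxygen O3 links the ring carbon C5 to the methylene C4. C4 is joined to C10, and C10 is doubly bonded to C6, which carries a methyl group. C2 is the ring carbon next to C5 and bears a hydrogen. The fluorine sits on C13, opposite C5 in the ring. In the step C2-C6 forms and O3-C4 breaks. In the product C5 carries a carbonyl oxygen, C2 has four single bonds, and the side-chain double bond has moved from C6-C10 to C4-C10. The transition state contains a ring of six atoms in a chair shape.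

The forecaster reasoned that the delocalised ring must be disrupted on the way to the saddle point, so that the barrier should lie where rearrangements of this type generally lie. It thought that the methyl group on C6 would raise the barrier slightly and that the distant fluorine should change it only slightly. For the reaction energy, the forecaster argued that a strong carbonyl group and a new carbon-carbon single bond would outweigh the loss of the delocalised ring and of the ether bond, so that the product should lie somewhat below the reactant.

Throughout this answer, energies are given in electronic energy at ωB97M-V/def2-TZVP//B3LYP-D3(BJ)/def2-SVP in the gas phase, unless something else is named, and a barrier is counted from the reactant at its lowest located minimum. The calculation finds a barrier in electronic energy above the reactant at its lowest located minimum at ωB97M-V/def2-TZVP//B3LYP-D3(BJ)/def2-SVP in the gas phase that comes to 40.3 kcal/mol. The blind forecast of 33.0 kcal/mol for the barrier in electronic energy above the reactant at its lowest located minimum at ωB97M-V/def2-TZVP//B3LYP-D3(BJ)/def2-SVP in the gas phase came out 7.3 kcal/mol too low. The two sides of the step are separated by a 10.6 kcal/mol reaction energy in electronic energy between the separate, relaxed molecules of the two sides at ωB97M-V/def2-TZVP//B3LYP-D3(BJ)/def2-SVP in the gas phase. On that quantity, the blind forecast of -10.0 kcal/mol for the reaction energy in electronic energy between the separate, relaxed molecules of the two sides at ωB97M-V/def2-TZVP//B3LYP-D3(BJ)/def2-SVP in the gas phase came out 20.6 kcal/mol too low.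

Now the kinds of energy in turn. With vibrations included, going from electronic energy to electronic energy with zero-point energy at B3LYP-D3(BJ)/def2-SVP in the gas phase lowers the barrier, counted from the reactant at its lowest located minimum, by 1.7 kcal/mol. One step further, going from electronic energy to enthalpy at B3LYP-D3(BJ)/def2-SVP in the gas phase lowers the barrier, counted from the reactant at its lowest located minimum, by 2.0 kcal/mol. With entropy added, going from electronic energy to free energy (harmonic, 1 atm) at B3LYP-D3(BJ)/def2-SVP in the gas phase moves the barrier, counted from the reactant at its lowest located minimum, by 0.5 kcal/mol, which counts as about the same. The treatment of low modes after Grimme places the entropy of each vibration between that of a harmonic oscillator and that of a free rotor, closer to the rotor the softer the vibration, while zero-point energy and enthalpy stay harmonic. Handled in this way, the saddle point has a barrier in free energy (low modes after Grimme, 1 atm) above the reactant at its lowest located minimum at ωB97M-V/def2-TZVP//B3LYP-D3(BJ)/def2-SVP in the gas phase that comes to 39.3 kcal/mol. For the other standard state the computed value is a barrier in free energy (low modes after Grimme, 1 M) above the reactant at its lowest located minimum at ωB97M-V/def2-TZVP//B3LYP-D3(BJ)/def2-SVP in the gas phase that comes to 39.3 kcal/mol.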